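`[CH:6]#[N+:4][CH2-:7].CCOC(=O)[CH:1]=[C:8](C)C`

One position varies here: the group on C1 of the alkene. Six groups are tried there: ethoxycarbonyl, dimethylcarbamoyl, isobutyl, phenoxy, dimethoxymethyl and tert-butyl. The other reactant is `C#[N+][CH2-]` in every member, and the ethoxycarbonyl member, drawn with its labels, is `[CH:6]#[N+:4][CH2-:7].CCOC(=O)[CH:1]=[C:8](C)C>>CCOC(=O)[C@H:1]1[CH2:7][N:4]=[CH:6][C:8]1(C)C`.

What do all six members share? Two bonds form, C6-C8 and C7-C1. C6 is the terminal carbon of the common reactant, C7 is its methylene end, and N4 stands between them. On the alkene, C8 carries two methyl groups and C1 carries the group that varies. C8-C1 drops to a single bond, and C6-N4 drops from a triple to a double bond. The drawn product holds a five-membered ring with a carbon-nitrogen double bond in it.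

Where does the difference sit, and how do the members group by it? The varied group is bonded directly to C1, and C1 is the alkene carbon that takes up C7. In `CCOC(=O)[CH:1]=[C:8](C)C` and `C[C:8](C)=[CH:1]C(=O)N(C)C` the atom on C1 is a carbonyl carbon, of an ester and of an amide. In `CC(C)=COc1ccccc1` it is an oxygen that also bears a phenyl ring. In `CC(C)=CCC(C)C`, `COC(C=C(C)C)OC` and `CC(C)=CC(C)(C)C` it is a saturated carbon: a methylene, a carbon with two methoxy groups and a carbon with three methyl groups, in that order.

How high is the climb for each group? One convention comes with the answer: energies are given in electronic energy at ωB97M-V/def2-TZVP//B3LYP-D3(BJ)/def2-SVP in the gas phase and a barrier is counted from the separated molecules, unless something else is named. The six members stand, in rising order of the barrier in electronic energy above the separated molecules at ωB97M-V/def2-TZVP//B3LYP-D3(BJ)/def2-SVP in the gas phase: the ethoxycarbonyl member, 4.9 kcal/mol, and the dimethylcarbamoyl member, 5.5 kcal/mol, about the same; the dimethoxymethyl member, 7.6 kcal/mol; the isobutyl member, 11.9 kcal/mol, and the tert-butyl member, 11.9 kcal/mol, and the phenoxy member, 12.2 kcal/mol, about the same. Over the series the calculation finds a range of 7.3 kcal/mol between the lowest and the highest value of the barrier in electronic energy above the separated molecules at ωB97M-V/def2-TZVP//B3LYP-D3(BJ)/def2-SVP in the gas phase in the series.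

Does the reaction energy change along with these barriers? Here the computed values stand, in rising order of the reaction energy in electronic energy between the separate, relaxed molecules of the two sides at ωB97M-V/def2-TZVP//B3LYP-D3(BJ)/def2-SVP in the gas phase: the dimethoxymethyl member, -76.8 kcal/mol; the isobutyl member, -74.1 kcal/mol, and the phenoxy member, -73.9 kcal/mol, and the dimethylcarbamoyl member, -73.7 kcal/mol, and the ethoxycarbonyl member, -73.7 kcal/mol, and the tert-butyl member, -73.7 kcal/mol, about the same.

What does the transition state look like? For what comes now, by bond order is meant the Wiberg bond order in the IAO basis, by charge the IAO charge, at B3LYP-D3(BJ)/def2-SVP. The transition state is early in all six members.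

Have the two new bonds come equally far? For four members the optimised structures give an answer: at the transition state of the dimethoxymethyl member, C6-C8 and C7-C1 are about equally far along, and C6-C8 and C7-C1 are about equally far along at the transition state of the phenoxy member. Likewise, C7-C1 and C6-C8 are about equally far along at the transition state of the isobutyl member, and C6-C8 and C7-C1 are about equally far along at the transition state of the tert-butyl member.

What are the distances themselves? For the new bond on C8, in rising order of the length of C6-C8 at the transition state: the dimethylcarbamoyl member, 2.22 Å; the ethoxycarbonyl member, 2.26 Å; the phenoxy member, 2.33 Å, and the tert-butyl member, 2.34 Å, about the same; the isobutyl member, 2.38 Å, and the dimethoxymethyl member, 2.40 Å, about the same. For the new bond on C1, in rising order of the length of C7-C1 at the transition state: the dimethoxymethyl member, 2.47 Å, and the isobutyl member, 2.47 Å, about the same; the tert-butyl member, 2.52 Å, and the phenoxy member, 2.53 Å, about the same; the ethoxycarbonyl member, 2.65 Å; the dimethylcarbamoyl member, 2.72 Å. Does the barrier go along with this second distance?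

Among the six members, in eight of the ten pairs that differ in both, the lower barrier in electronic energy above the separated molecules at ωB97M-V/def2-TZVP//B3LYP-D3(BJ)/def2-SVP in the gas phase goes with the longer C7-C1 distance at the transition state, in the other two with the shorter; in one further pair the barrier differs though that distance does not.

The next quantity is the charge on C1. At the transition state, the calculation finds a charge of -0.27 e on C1 at the transition state of the ethoxycarbonyl member, a charge of -0.28 e on C1 at the transition state of the dimethylcarbamoyl member and a charge of -0.21 e on C1 at the transition state of the dimethoxymethyl member. The remaining members have a charge of -0.18 e on C1 at the transition state of the isobutyl member, a charge of -0.19 e on C1 at the transition state of the tert-butyl member and a charge of -0.01 e on C1 at the transition state of the phenoxy member. Does the barrier go along with this charge?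

Among the six members, in every pair that differs in both, the lower barrier in electronic energy above the separated molecules at ωB97M-V/def2-TZVP//B3LYP-D3(BJ)/def2-SVP in the gas phase goes with the more negative charge on C1 at the transition state; in one further pair the barrier differs though that charge does not.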